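The reaction `C[Si](C)(C)[N:1]=[N+:7]=[N-:6].CO[C:4]#[CH:3]>>CO[c:4]1[n:6][n:7][n:1]([Si](C)(C)C)[cH:3]1` has two bonds to make, N1-C3 and N6-C4. The step drawn here, read from left to right, is a 1,3-dipolar cycloaddition of an azide to an alkyne. The azide, `C[Si](C)(C)[N:1]=[N+:7]=[N-:6]`, is trimethylsilyl azide: a chain of three nitrogen atoms, N1, N7 and N6, in which N1 carries the trimethylsilyl group through a nitrogen-silicon bond. As drawn, N1 is doubly bonded to N7, and N7 is doubly bonded to N6; N7 carries the formal positive charge, and N6, the terminal atom of the chain, carries the formal negative charge. The alkyne, `[CH:3]#[C:4]OC`, is methoxyacetylene: C3 and C4 are joined by a triple bond, C3 is the terminal carbon and bears one hydrogen, and C4 bears the methoxy group through its oxygen. The two new bonds join the ends of the azide chain to the two alkyne carbons. N1, the nitrogen with the trimethylsilyl group, bonds to C3, the carbon with the hydrogen, while N6, the terminal nitrogen, bonds to C4, the carbon with the methoxy group. None of the bonds present in the reactants breaks. N1-N7, N7-N6 and C3-C4 all remain between the same atoms and change their drawn order. The product, `CO[c:4]1[cH:3][n:1]([Si](C)(C)C)[n:7][n:6]1`, is a triazole: its new five-membered ring consists of N1, N7, N6, C4 and C3, with the trimethylsilyl group on N1, the methoxy group on C4 and the hydrogen on C3. On geometries from B3LYP-D3(BJ)/def2-SVP throughout: electronic energies in the gas phase, with barriers from the separated molecules. The barrier of this step: 17.6 kcal/mol at B3LYP-D3(BJ)/def2-SVP; 21.8 kcal/mol at B3LYP-D3(BJ)/def2-TZVP; the move, +4.2 kcal/mol. For that change the class's median is +3.6 kcal/mol over 125 steps computed alike; eight of ten lie between +3.0 kcal/mol and +4.8 kcal/mol; this step lies inside that span. What to allow for on a next step of this class computed alike: 1.2 kcal/mol around the barrier at B3LYP-D3(BJ)/def2-SVP with the class's median added, as in eight of ten or more of these steps. For this step the sum is 21.2 kcal/mol and the barrier at B3LYP-D3(BJ)/def2-TZVP 21.8 kcal/mol: 0.6 kcal/mol apart, within the allowance.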